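At the reactant end of the path stands `O=[C:4]1[N:7]=[C:2](O)N[CH2:9]1`, a ring of five atoms. The methylene carbon C9 is bonded to the carbonyl carbon C4 on one side and to the ring nitrogen that bears a hydrogen on the other. C4 is bonded to N7, and N7 is drawn with a double bond to C2, the carbon that carries the hydroxyl group and the same nitrogen with its hydrogen.

The product is `O=[C:4]=[N:7][C@:2]1(O)N[CH2:9]1`. Here C9, C2 and that nitrogen make up a ring of three atoms, and C4 hangs outside it as the middle atom of an isocyanate group attached through N7.

Which bonds must change to get from one drawing to the other? C9-C2 forms. C9-C4 breaks. C4-N7 rises to a double bond, and C2-N7 drops to a single bond. The methylene carbon thus leaves one neighbour of N7 for the other, and the reacting atoms C9, C4, N7 and C2 form a ring of four atoms at the transition state.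

Three things are open. Where on the path does the transition state lie? How do C9-C2 and C9-C4 stand there? How high is the climb?

Two conventions are needed for what comes. On the energies, barriers are counted from the minimum at the reactant end of the path; unless something else is named they are given in electronic energy, in the gas phase, at B3LYP-D3(BJ)/def2-SVP. On the bonds, by bond order is meant the Wiberg bond order in the IAO basis, by charge the IAO charge.

What is there to look at near the start of the stretch? The distance from C9 to its old partner C4 and to its new partner C2, and the energy that goes with them. In the calculation, 1% into the stretch of the path in which the bonds change, the electronic energy at B3LYP-D3(BJ)/def2-SVP in the gas phase stands at 31.9 kcal/mol above the minimum at the reactant end of the path; C9-C2 is 2.15 Å long (bond order 0.02), C9-C4 is 1.75 Å long (0.83).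

The next thing to look at is the top of the profile, with the same two distances. Where does it come? The computed path shows that the transition state comes at 67% of the stretch of the path in which the bonds change. At that place, 67% into the stretch of the path in which the bonds change, the electronic energy at B3LYP-D3(BJ)/def2-SVP in the gas phase stands at 79.7 kcal/mol above the minimum at the reactant end of the path; C9-C2 is 1.90 Å long (bond order 0.42), C9-C4 is 2.32 Å long (0.22).

How is this position to be called? Judged by how far the bond changes have come, the transition state is late.

Do the two bonds at C9 stand at the same mark there? According to the bond orders, at the transition state, C9-C4 is further along than C9-C2. Each bond also has its own midpoint on the path: C9-C4 reaches half of its change at 50% of the stretch of the path in which the bonds change, and C9-C2 reaches half of its change at 70% of that stretch.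

Does the path hold a pause between these changes? Along the path the bonds change in one stage.

What remains is the height of the climb. The path's own geometry level yields a barrier in electronic energy above the minimum at the reactant end of the path at B3LYP-D3(BJ)/def2-SVP in the gas phase that comes to 79.7 kcal/mol. Single-point energies on the same geometries yield a barrier in electronic energy above the minimum at the reactant end of the path at ωB97M-V/def2-TZVP//B3LYP-D3(BJ)/def2-SVP in the gas phase that comes to 79.8 kcal/mol.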